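`COC(=O)c1ccc([C@H:9]2[CH:6]=[CH:1][O:2]2)cc1`

The carbon to look at here is C9, which carries a benzene ring, and that ring carries a methyl ester at the position opposite C9. C9 also holds one hydrogen, and it is the one saturated carbon among the reacting atoms. Its neighbour C6 and the next carbon, C1, each hold one hydrogen and no other group, and O2 carries no substituent. The whole benzene ring lies between C9 and the ester carbon, so the ester group stands neither on a reacting atom nor next to one.

The step as drawn is `COC(=O)c1ccc([C@H:9]2[CH:6]=[CH:1][O:2]2)cc1>>COC(=O)c1ccc(/[CH:9]=[CH:6]/[CH:1]=[O:2])cc1`.

As drawn, from left to right, this step is a four-electron ring opening of a 2H-oxete.

The reactant has a four-membered ring of three carbons and one oxygen, with the benzene ring attached to it. Going round that ring, O2 is bonded to C1 and to C9, C9 is bonded to C6, and C6 is joined to C1 by a double bond. C9 is a stereocentre as drawn.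

The product is an open chain: the benzene ring, then C9, C6, C1 and O2 in a row, with one double bond between C9 and C6 and another between C1 and O2. That makes it an aldehyde, with C1 as the aldehyde carbon, and the double bond between C6 and C9 is drawn trans. C9 is a stereocentre no longer, as it now bears its hydrogen and the benzene ring and is doubly bonded to C6.

The bookkeeping takes in four bonds. O2-C9 breaks, and the ring is open at that place. O2-C1 rises to a double bond. C6-C9 rises to a double bond. C1-C6 drops to a single bond. Every other pair of atoms bonded in the product is bonded in the reactant as well, and the four atoms keep their order along the chain. No hydrogen moves: C9, C6 and C1 each have their one hydrogen on both sides of the arrow. The benzene ring and the ester group are drawn the same on both sides.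

Counted from the minimum at the reactant end of the path, the energies are electronic, at B3LYP-D3(BJ)/def2-SVP in the gas phase; how far a bond has come is measured by the share made of its change in Wiberg bond order from end to end of the path.

17.4 kcal/mol up to the saddle point, -32.9 kcal/mol from end to end of the path.

At the saddle point O2-C9 measures 1.97 Å (bond order 0.51).

The breaking bond has come 48% of its way at the saddle point; the 209 steps of its class computed alike show a median of 48%, eight of ten between 45% and 57%: this step lies inside that span.

Cut in two at their median reaction energy, -27.6 kcal/mol, these steps part so: the more downhill half has its saddle points at a median of 48%, the other half at 50%: 2 points apart, the more downhill half the less far along, but step by step the tie is weak (a correlation of +0.23 between reaction energy and progress; under +0.50): in this class the two halves do not part clearly; this step is of the more downhill half.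

Over 87 classes computed alike the classes' saddle points lie at a median of 27% in the most downhill third of the classes, by their median reaction energies (-107.9 kcal/mol to -31.5 kcal/mol), of 39% in the middle third and of 51% in the third at the uphill end (-9.5 kcal/mol to +39.7 kcal/mol); this step's class, at -27.6 kcal/mol, stands in the middle third; for related steps textbooks know this direction, the more downhill the earlier the saddle point, as the Hammond postulate.

In this step's class the bonds have come within 9 points of the class's median in eight of ten or more of the steps: so much to allow for on a next step of the class.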